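Here is the step on the board: `C=C/[CH:3]=[N+:2](/C)[O-:1].CC[C:6](C(F)(F)F)=[O:5]>>C=C[C@H:3]1[N:2](C)[O:1][C@@:6](CC)(C(F)(F)F)[O:5]1`. We have two bonds to make, C3-O5 and O1-C6. C3-N2 drops to a single bond, and O5-C6 drops to a single bond. Reading the drawing, O1 carries the negative charge and N2 the positive one, and both formal charges are gone on the right-hand side. C6 bears the ethyl group and the trifluoromethyl group, N2 keeps its methyl group, and the terminal carbon-carbon double bond on C3 stands unchanged on both sides. C3, N2, O1, C6 and O5 end up in one ring.

As drawn, from left to right, this step is a 1,3-dipolar cycloaddition of a nitrone to a carbonyl group.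

The saddle point of this step and the minima on both sides were optimised at B3LYP-D3(BJ)/def2-SVP in the gas phase. At that saddle point the reacting atoms form a ring of five atoms, and the arrangement is endo: the ethyl group on C6 points to the side of N2. Every other level we look at today is a single point on those same geometries. Our questions are plain ones. How far does the barrier differ from level to level? How high is it at each one? And what does each level give for the reaction energy?

Barriers are counted from the separated molecules; unless something else is named they are given in electronic energy, in the gas phase, at B3LYP-D3(BJ)/def2-SVP. We go through the levels by name, one functional after another and one basis set after another, and we take the shifts ahead of the barriers themselves. We begin with the level that shares the opening letters of its name with the geometry's own. There, in electronic energy in the gas phase, the change from B3LYP-D3(BJ)/def2-SVP to B3LYP/6-31G(d)//B3LYP-D3(BJ)/def2-SVP raises the barrier, counted from the separated molecules, by 7.0 kcal/mol. Now we change the functional and keep the geometry's basis set. Here, in electronic energy in the gas phase, the change from B3LYP-D3(BJ)/def2-SVP to ωB97X-D/def2-SVP//B3LYP-D3(BJ)/def2-SVP moves the barrier, counted from the separated molecules, by 0.0 kcal/mol, which counts as about the same. We stay with that name and change the basis set. For this pair of names, in electronic energy in the gas phase, the change from B3LYP-D3(BJ)/def2-SVP to ωB97X-D/6-311+G(d,p)//B3LYP-D3(BJ)/def2-SVP raises the barrier, counted from the separated molecules, by 4.3 kcal/mol. One name remains on the board. Finally, in electronic energy in the gas phase, the change from B3LYP-D3(BJ)/def2-SVP to M06-2X/def2-TZVP//B3LYP-D3(BJ)/def2-SVP raises the barrier, counted from the separated molecules, by 2.4 kcal/mol.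

Now the barriers themselves, in the same order, with the geometry's own level at the head. Our starting figure is a 5.1 kcal/mol barrier in electronic energy above the separated molecules at B3LYP-D3(BJ)/def2-SVP in the gas phase. Beneath it we write a 12.1 kcal/mol barrier in electronic energy above the separated molecules at B3LYP/6-31G(d)//B3LYP-D3(BJ)/def2-SVP in the gas phase. Then comes a 5.1 kcal/mol barrier in electronic energy above the separated molecules at ωB97X-D/def2-SVP//B3LYP-D3(BJ)/def2-SVP in the gas phase. The next line holds a 9.4 kcal/mol barrier in electronic energy above the separated molecules at ωB97X-D/6-311+G(d,p)//B3LYP-D3(BJ)/def2-SVP in the gas phase. The list closes with a 7.5 kcal/mol barrier in electronic energy above the separated molecules at M06-2X/def2-TZVP//B3LYP-D3(BJ)/def2-SVP in the gas phase.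

The right-hand side of the board still waits for its reaction energies, and we keep the same order. The calculation opens with a -12.7 kcal/mol reaction energy in electronic energy between the separate, relaxed molecules of the two sides at B3LYP-D3(BJ)/def2-SVP in the gas phase. Beneath it stands a -7.3 kcal/mol reaction energy in electronic energy between the separate, relaxed molecules of the two sides at B3LYP/6-31G(d)//B3LYP-D3(BJ)/def2-SVP in the gas phase. Then we write a -19.1 kcal/mol reaction energy in electronic energy between the separate, relaxed molecules of the two sides at ωB97X-D/def2-SVP//B3LYP-D3(BJ)/def2-SVP in the gas phase. The next line holds a -12.9 kcal/mol reaction energy in electronic energy between the separate, relaxed molecules of the two sides at ωB97X-D/6-311+G(d,p)//B3LYP-D3(BJ)/def2-SVP in the gas phase. The list closes with a -18.3 kcal/mol reaction energy in electronic energy between the separate, relaxed molecules of the two sides at M06-2X/def2-TZVP//B3LYP-D3(BJ)/def2-SVP in the gas phase.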